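The reactant `C[CH:5]1[CH:7]([NH2:3])C1[C:4](N)=[O:8]` is a cyclopropane with three different substituents. C5 carries a methyl group, C7 carries the amino group whose nitrogen is N3, and the third ring carbon carries a carboxamide group whose carbonyl carbon is C4 and whose oxygen is O8. H3 is one of the hydrogens on N3. The product `[H]/[N:3]=[CH:7]/C1[CH:5](C)[C:4]1(N)[OH:8]` again holds a three-membered ring, but with other members: C5, the unlabelled ring carbon and C4, which now bears an amino and a hydroxyl group. C7 stands outside the ring as the carbon of an imine.

Reading the two drawings against each other gives the changes. The ring bond C7-C5 breaks. The bond C5-C4 forms and closes the new ring. The bond N3-H3 breaks, and the bond O8-H3 forms. C7-N3 rises to a double bond, and C4-O8 drops to a single bond. The reacting atoms C5, C7, N3, H3, O8 and C4 make up a ring of six atoms at the transition state.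

From the structures one would expect a costly step. The forecaster reasoned that the lone pair on N3 pushes C5 off C7 and that C5 then adds to C4. It reasoned that separated charge at the saddle point would be expensive with no polar medium around it, and it expected the amino and carbonyl groups to lower that cost only somewhat. The forecaster expected the carbon skeleton to reorganise ahead of the hydrogen, so that negative charge would build on O8 and H3 would cross only then. The forecaster pictured two recognisable stages through a single saddle point. With H3 assumed still on nitrogen and the new ring partly closed, the transition state was expected to be central.

Following the path calls for two conventions. For the energies, energies are given in electronic energy at B3LYP-D3(BJ)/def2-SVP in the gas phase, unless something else is named, and a barrier is counted from the minimum at the reactant end of the path. For the bonds, charges are IAO charges and bond orders are Wiberg bond orders in the IAO basis.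

At the reactant end of the stretch, the thing to look at is where H3 stands between N3 and O8 and how long the old ring bond is: at 2% of the stretch of the path in which the bonds change the electronic energy at B3LYP-D3(BJ)/def2-SVP in the gas phase is 13.9 kcal/mol above the minimum at the reactant end of the path, with C5-C4 at 2.49 Å (bond order 0.02), O8-H3 at 1.85 Å (0.06), C7-C5 at 1.75 Å (0.82), N3-H3 at 1.02 Å (0.85).

The next thing to ask is how high the path goes. The calculation gives a barrier of 54.7 kcal/mol in electronic energy above the minimum at the reactant end of the path at B3LYP-D3(BJ)/def2-SVP in the gas phase. On the same geometries the calculation gives a barrier of 62.1 kcal/mol in electronic energy above the minimum at the reactant end of the path at ωB97M-V/def2-TZVP//B3LYP-D3(BJ)/def2-SVP in the gas phase. On the height: the blind forecast of 45.0 kcal/mol for the barrier in electronic energy above the minimum at the reactant end of the path at B3LYP-D3(BJ)/def2-SVP in the gas phase came out 9.7 kcal/mol too low.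

Where on the stretch does the saddle point lie? According to the calculation, the transition state comes at 57% of the stretch of the path in which the bonds change. On its position: the blind forecast that the transition state would be central does not hold: judged by how far the bond changes have come, the transition state is late.

Which of the four bonds that are made or broken has come how far there? The calculation finds that at the transition state, O8-H3, C7-C5 and N3-H3 are about equally far along, and at the transition state, C5-C4 is less advanced than C7-C5.

The sequence can be read from the midpoint of each change. For the hydrogen, N3-H3 is half changed at 47% of the stretch of the path in which the bonds change, and O8-H3 is half changed at 48% of that stretch. For the new ring bond, C5-C4 is half changed at 74% of that stretch. On the sequence: the blind forecast that C5-C4 would change before O8-H3 along the path does not hold: along the path O8-H3 changes before C5-C4. On the shape of the path: the forecast that the path would run in two stages does not hold: along the path the bonds change in one stage.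

What remains is the product end, where the questions are how close C5 has come to C4 and where H3 now sits: at 99% of the stretch of the path in which the bonds change the electronic energy at B3LYP-D3(BJ)/def2-SVP in the gas phase is 39.1 kcal/mol above the minimum at the reactant end of the path, with C5-C4 at 1.71 Å (bond order 0.80), O8-H3 at 0.99 Å (0.73), C7-C5 at 2.51 Å (0.04), N3-H3 at 1.75 Å (0.14).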